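Start with what the drawing gives you. The diene `C/[CH:8]=[CH:5]/[CH:4]=[CH2:7]` carries a methyl group on C8, and its other end, C7, is a bare methylene end. The aldehyde `CN(C)C(=O)C[CH:3]=[O:9]` offers C3 and O9 as its reacting pair, and C3 bears a methylene that carries the dimethylcarbamoyl group. Replace that group by a 3-furyl ring and you have the second aldehyde, `c1cc(C[CH:3]=[O:9])co1`. The reaction as drawn is `C/[CH:8]=[CH:5]/[CH:4]=[CH2:7].CN(C)C(=O)C[CH:3]=[O:9]>>CN(C)C(=O)C[C@H:3]1[CH2:7][CH:4]=[CH:5][C@H:8](C)[O:9]1`. Two new bonds form, C7-C3 and C8-O9, while C3-O9, C4-C7 and C5-C8 drop to single bonds and C4-C5 rises to a double bond. Where does the one change sit? It stands on the methylene attached to C3, next to a reacting atom, and that methylene forms or breaks no bond itself.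

What would you expect from the structures alone? The forecaster reasoned that the barrier would depend mainly on how well the group pulled density from the carbonyl. It expected the dimethylcarbamoyl group to withdraw density through the methylene and to make C3 a better acceptor for C7. It thought the 3-furyl ring would be close to neutral through the methylene. The forecaster reasoned that the methylene would weaken this effect. It guessed that the dimethylcarbamoyl member would have the lower barrier, and it put a figure on the gap.

The level is ωB97M-V/def2-TZVP//B3LYP-D3(BJ)/def2-SVP in the gas phase, the energies are given in electronic energy and a barrier is counted from the separated molecules, unless something else is named. On the direction of the effect, the blind forecast that the dimethylcarbamoyl member would have the lower barrier holds: the barrier in electronic energy above the separated molecules at ωB97M-V/def2-TZVP//B3LYP-D3(BJ)/def2-SVP in the gas phase for the dimethylcarbamoyl member, 20.2 kcal/mol, is lower than that for the 3-furyl member, 22.0 kcal/mol. The blind forecast of 1.5 kcal/mol for the gap by which the dimethylcarbamoyl member would lie below the other, both barriers taken in electronic energy above the separated molecules at ωB97M-V/def2-TZVP//B3LYP-D3(BJ)/def2-SVP in the gas phase, came out 0.3 kcal/mol too small, which counts as a hit. Going across the pair, the barrier in electronic energy above the separated molecules at ωB97M-V/def2-TZVP//B3LYP-D3(BJ)/def2-SVP in the gas phase of the 3-furyl member lies 1.8 kcal/mol above that of the dimethylcarbamoyl member.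

Now look at the transition states. The changed group stands beside C3. The bonds to ask about are C7-C3 and then C8-O9. Bond orders are Wiberg bond orders in the IAO basis, at B3LYP-D3(BJ)/def2-SVP. How do these two new bonds stand against each other? At the transition state of the dimethylcarbamoyl member, C8-O9 is less advanced than C7-C3. And when you set the two members side by side? The two members are about the same in the mean share of their change in bond order that the two forming bonds have made, the share of its change in bond order that C7-C3 has made, the share of its change in bond order that C8-O9 has made and the synchronicity, all at the transition state. Where on the path does the saddle point lie? The transition state is central in both members. Where does the step end? The reaction energy in electronic energy between the separate, relaxed molecules of the two sides at ωB97M-V/def2-TZVP//B3LYP-D3(BJ)/def2-SVP in the gas phase for the dimethylcarbamoyl member, -28.8 kcal/mol, and that for the 3-furyl member, -28.1 kcal/mol, are about the same. Finally, how far does the effect hang on the method? The barrier in electronic energy above the separated molecules at B3LYP-D3(BJ)/def2-SVP in the gas phase for the dimethylcarbamoyl member, 14.1 kcal/mol, is lower than that for the 3-furyl member, 17.1 kcal/mol.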